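Each reactant here is a four-membered ring that holds one sulfur atom. The methoxy member, with labels on its reacting atoms, is `CO[C:7]1=[CH:9][S:1][C@H:6]1C>>CO/[C:7]([CH:9]=[S:1])=[CH:6]\C`. The 4-methoxyphenyl member is `COc1ccc([C:7]2=[CH:9][S:1][C@@H:6]2C)cc1>>COc1ccc(/[C:7]([CH:9]=[S:1])=[CH:6]\C)cc1`.

In both rings C6 carries a methyl group and C7 carries the group that varies. In the methoxy member an oxygen stands on C7. In the 4-methoxyphenyl member a benzene ring stands on C7, with the methoxy group at its para position. The atom that joins the varied group to C7 is thus oxygen in one member and a ring carbon in the other.

The drawn change is the same in both. S1-C6 breaks, S1-C9 rises to a double bond, C7-C6 rises to a double bond, and C9-C7 drops to a single bond. C7 keeps its three neighbours throughout, and it stands next to C6, one end of the bond that breaks. The varied group therefore sits one atom away from that bond.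

What does the change of group do to the barrier? For the energies that come, the setting, unless another is named: electronic energy, ωB97M-V/def2-TZVP//B3LYP-D3(BJ)/def2-SVP, the gas phase, with a barrier measured from the reactant at its lowest located minimum. From the 4-methoxyphenyl member to the methoxy member the barrier in electronic energy above the reactant at its lowest located minimum at ωB97M-V/def2-TZVP//B3LYP-D3(BJ)/def2-SVP in the gas phase goes up by 2.7 kcal/mol, from 27.7 kcal/mol to 30.4 kcal/mol.

The next place to look is the transition state of each member. The charges are IAO charges and the bond orders are of Wiberg's kind, in the IAO basis, at B3LYP-D3(BJ)/def2-SVP. How far has S1-C6 come in each member, and what charge does S1 carry there? The two members are about the same in the share of its change in bond order that S1-C6 has made and the charge on S1, all at the transition state.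

Where on the path do the two saddle points stand? The transition state is central in both members.

That leaves C6, the end of the breaking bond that stands beside C7. What charge does it carry in the two transition states? The charge on C6 at the transition state of the methoxy member, -0.05 e, is more negative than that at the transition state of the 4-methoxyphenyl member, -0.02 e.

Where does the step end once the ring is open? Each product is a chain with S1 double-bonded to C9 and C7 double-bonded to C6, and the varied group is still on C7. The reaction energy in electronic energy between the reactant and the product, each at its lowest located minimum at ωB97M-V/def2-TZVP//B3LYP-D3(BJ)/def2-SVP in the gas phase for the 4-methoxyphenyl member, -0.1 kcal/mol, and that for the methoxy member, 0.6 kcal/mol, are about the same.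

A second pair of barriers comes from the geometry calculations themselves: the barrier in electronic energy above the reactant at its lowest located minimum at B3LYP-D3(BJ)/def2-SVP in the gas phase for the methoxy member, 23.8 kcal/mol, is higher than that for the 4-methoxyphenyl member, 22.3 kcal/mol.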